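`CC/[C:7](C)=[S+:3]/[O-:6].c1coc([C:1]#[CH:9])n1`

The ring of atoms in which the bonds of this step change has five members: C7, S3 and O6 from one partner, C1 and C9 from the other. As drawn, the reaction is `CC/[C:7](C)=[S+:3]/[O-:6].c1coc([C:1]#[CH:9])n1>>CC[C@:7]1(C)[S:3][O:6][C:1](c2ncco2)=[CH:9]1`. As drawn, from left to right, this step is a 1,3-dipolar cycloaddition of a sulfine (a thiocarbonyl oxide) to an alkyne.

In `CC/[C:7](C)=[S+:3]/[O-:6]`, C7 carries a methyl and an ethyl group and is double-bonded to S3; S3 bears a formal positive charge and is singly bonded to O6, which bears a formal negative charge. The other partner, `[CH:9]#[C:1]c1ncco1`, is a terminal alkyne: C1 is triple-bonded to C9, C9 carries the hydrogen, and C1 carries the oxazole ring through the ring carbon between oxygen and nitrogen. The product as drawn, `CC[C@@:7]1(C)[CH:9]=[C:1](c2ncco2)[O:6][S:3]1`, holds a five-membered ring and no formal charges. Around that ring the sequence is C7, S3, O6, C1, C9, with C9 bonded back to C7.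

Two bonds must form, C7-C9 and O6-C1. As drawn, C7 meets the terminal carbon C9, and O6 meets C1, the carbon that bears the oxazole ring. C7-S3 drops to a single bond. C9-C1 is drawn as a triple bond in the alkyne and as a double bond in the ring. S3-O6 is drawn single on both sides.

What the drawing leaves open is the course of the path: how high it climbs, and in what order the bonds change. Throughout this discussion, barriers are counted from the complex of the two partners; unless something else is named they are given in electronic energy, in the gas phase, at B3LYP-D3(BJ)/def2-SVP. In the same way, bond orders are Wiberg bond orders in the IAO basis.

Where does the transition state lie? The transition state comes at 28% of the stretch of the path in which the bonds change. Judged by how far the bond changes have come, the transition state is early. The two bonds to watch there are C7-C9 and O6-C1: 28% into the stretch of the path in which the bonds change, the electronic energy at B3LYP-D3(BJ)/def2-SVP in the gas phase stands at 21.2 kcal/mol above the complex of the two partners; C7-C9 is 2.03 Å long (bond order 0.44), O6-C1 is 2.55 Å long (0.17). The calculation gives a 21.2 kcal/mol barrier in electronic energy above the complex of the two partners at B3LYP-D3(BJ)/def2-SVP in the gas phase. Beside it stands a 28.8 kcal/mol barrier in electronic energy above the complex of the two partners at ωB97M-V/def2-TZVP//B3LYP-D3(BJ)/def2-SVP in the gas phase.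

Do C7-C9 and O6-C1 change together, or one after the other? Along the path C7-C9 changes before O6-C1. C7-C9 is half changed at 31% of the stretch of the path in which the bonds change, and O6-C1 is half changed at 67% of that stretch.

The atoms to look at next are O6 and C1, with C7 and C9 beside them: 75% into the stretch of the path in which the bonds change, the electronic energy at B3LYP-D3(BJ)/def2-SVP in the gas phase stands at 3.8 kcal/mol below the complex of the two partners; C7-C9 is 1.56 Å long (bond order 0.94), O6-C1 is 1.90 Å long (0.65). At 75% of that stretch the path is not yet at its end: the energy there lies 49.2 kcal/mol above the minimum at the product end of the path. The step shows a -53.0 kcal/mol reaction energy in electronic energy between the minima at the two ends of the path at B3LYP-D3(BJ)/def2-SVP in the gas phase. Oxidised sulfur needs a larger basis than def2-SVP. With the geometries unchanged, a better level, ωB97M-V/def2-TZVP, gives this step a reaction energy of -45.7 kcal/mol.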